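Which atoms make up the ring in which the bonds change in `COC(=O)[C:9](C)=[N+:5]=[N-:2].Br[C:6]#[CH:1]>>COC(=O)[C@:9]1(C)[N:5]=[N:2][CH:1]=[C:6]1Br`? At the transition state the reacting atoms form a ring of five: C9, N5 and N2 from the diazo compound, C1 and C6 from the bromoalkyne. In that transition state the calculation has the ester carbonyl group s-trans to the reacting C9-N5 double bond.

What does each partner bring to this ring? In the diazo compound C9 carries the ester group and a methyl group and is joined by a double bond to N5. N5 bears a formal positive charge, and N2, at the end of the chain, bears a formal negative charge. In the other partner C1 and C6 share a triple bond; C6 holds the bromine and C1 holds the hydrogen.

Which ends meet? The product answers this as drawn: its ring runs C9, N5, N2, C1, C6 and back to C9. C9-C6 forms, so the carbon with the ester group binds the carbon with the bromine. N2-C1 forms, so the terminal nitrogen binds the carbon with the hydrogen. Two bonds form in this step and none breaks.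

What becomes of the bonds already there? C9-N5 drops to a single bond. C6-C1 drops to a double bond. N5 and N2 stand joined by a double bond in the product, and neither bears a formal charge there. C9 has four different neighbours in the product: the ester carbon, the methyl carbon, N5 and C6.

How high is the barrier to this step?

Energies are electronic, at B3LYP-D3(BJ)/def2-SVP; the barrier is counted from the complex of the two partners; each number in a solvent rests on single points at the gas-phase geometries and is set against the gas phase; 0.5 kcal/mol or less counts as about the same. The calculation finds a barrier of 18.2 kcal/mol in the gas phase for this step.

In the conductor-like model acetonitrile raises the barrier by 0.5 kcal/mol and toluene raises it by 0.3 kcal/mol: both count as about the same as in the gas phase. In SMD acetonitrile lowers the barrier by 0.3 kcal/mol and toluene lowers it by 0.2 kcal/mol: both count as about the same as in the gas phase. For acetonitrile SMD leaves the barrier 0.8 kcal/mol below the conductor-like model's, the larger of the two gaps between the models.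

Charges are IAO charges. The labelled atoms are C9, N5, N2, C1 and C6 as drawn, and at them C9-C6 and N2-C1 form, C9-N5 drops to a single bond and C6-C1 drops to a double bond. The labelled atoms bear 0.20 e less charge, whatever its sign, at the transition state than at the reactant end of the path. Take 100 steps computed alike whose labelled atoms bear over 0.10 e less charge, signs aside, at the transition state: acetonitrile in the conductor-like model lowers the barrier in 31 of them, leaves it about the same in 36 and raises it in 33; this step is among the 36 with about the same barrier; in SMD acetonitrile leaves this step's barrier about the same.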